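`COC(=O)O[C:2]1=[C:6](C)[CH2:9][S@@:3](=O)[O:4][CH2:8]1`

A: Start at C2. It carries the methyl carbonate group through an oxygen and is drawn with a double bond to C6. C6 carries a methyl group and is bonded to the methylene carbon C9.

B: Go on round the ring to the heteroatoms.

A: C9 is bonded to S3, which bears a doubly bound oxygen and is also bonded to O4. O4 is bonded to the methylene carbon C8, and C8 closes back onto C2. The reactant is a six-membered ring.

B: Write the step out.

A: As drawn: `COC(=O)O[C:2]1=[C:6](C)[CH2:9][S@@:3](=O)[O:4][CH2:8]1>>COC(=O)O[C:2]([C:6](C)=[CH2:9])=[CH2:8].O=[S:3]=[O:4]`. 

As drawn, from left to right, this step is a retro-hetero-Diels-Alder loss of sulfur dioxide from a sultine to a diene.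

B: Then list the bonds that the drawing changes.

A: C9-S3 and C8-O4 break. C9-C6 rises to a double bond, C2-C8 rises to a double bond, O4-S3 rises to a double bond, and C6-C2 drops to a single bond.

B: That leaves C2, C6, C8 and C9 as the four carbons of the diene, with the carbonate group still on C2 and the methyl group still on C6.

A: Yes, and S3 and O4 leave with the second oxygen on S3 as sulfur dioxide.

B: What is the setting for the numbers?

A: The setting, unless another is named: electronic energy, B3LYP-D3(BJ)/def2-SVP, the gas phase, with a barrier measured from the minimum at the reactant end of the path. The bond orders are of Wiberg's kind, in the IAO basis and the charges are IAO charges.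

B: Then follow C9-S3 and C8-O4 along the path.

A: 2% into the stretch of the path in which the bonds change, the electronic energy at B3LYP-D3(BJ)/def2-SVP in the gas phase stands at 4.8 kcal/mol above the minimum at the reactant end of the path; C9-S3 is 2.00 Å long (bond order 0.74), C8-O4 is 1.46 Å long (0.90).

B: Where does the transition state lie?

A: 41% of the stretch of the path in which the bonds change lies before the transition state.

B: And how do the two breaking bonds stand in bond order there?

A: At the transition state the two breaking bonds stand, on average, at 55% of their change in bond order; under 40% counts as early and over 60% as late, so it is central; the per cent of the stretch measures something else, the place on the way.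

B: How high is that saddle point?

A: The calculation gives a barrier of 20.0 kcal/mol at B3LYP-D3(BJ)/def2-SVP in the gas phase, in electronic energy, above the minimum at the reactant end of the path. Beside it stands a barrier of 25.6 kcal/mol at ωB97M-V/def2-TZVP//B3LYP-D3(BJ)/def2-SVP in the gas phase, in electronic energy, above the minimum at the reactant end of the path.

B: Do C9-S3 and C8-O4 change together or one after the other?

A: Along the path C8-O4 and C9-S3 change together. The path has a single stage.

B: Now look again at C9-S3 and C8-O4, with S3 and O4 on their way out as sulfur dioxide.

A: 97% into the stretch of the path in which the bonds change, the electronic energy at B3LYP-D3(BJ)/def2-SVP in the gas phase stands at 10.9 kcal/mol above the minimum at the reactant end of the path; C9-S3 is 2.78 Å long (bond order 0.10), C8-O4 is 2.65 Å long (0.04). The path goes on beyond the point at 97% of that stretch: the energy there is still 3.5 kcal/mol above the minimum at the product end of the path. The reaction comes out with a reaction energy of 7.4 kcal/mol at B3LYP-D3(BJ)/def2-SVP in the gas phase, in electronic energy, between the minima at the two ends of the path.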